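In `C/[N:8]=[C:3](\C(F)F)[O:1][C:2](C)=O>>C[N:8]([C:3](C(F)F)=[O:1])[C:2](C)=O`, N8 bears a methyl group and is double-bonded to C3, C3 also bears a difluoromethyl group and O1, and O1 is bonded to C2, the carbonyl carbon of an acetyl group. The step drawn here, read from left to right, is a Mumm rearrangement. The reactant is one open-chain molecule with a single carbonyl group, the one at C2, and O1 bridges C2 and C3. Along this chain C2 stands three bonds from N8, through O1 and C3, and the drawing shows no bond between C2 and N8. In the step, the new bond N8-C2 forms and O1-C2 breaks. C3-O1 rises to a double bond, and C3-N8 drops to a single bond. The product `C[C:2](=O)[N:8](C)[C:3](=[O:1])C(F)F` is an imide: N8 now bears three carbon groups, the methyl group and the two acyl groups through C2 and C3, and C3 is now a carbonyl carbon with O1 as its oxygen.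

Both barriers start from the reactant at its lowest located minimum; B3LYP-D3(BJ)/def2-SVP, gas phase, is the level of geometries, harmonic frequencies and energies alike; in this class one molecule passes through the saddle point. No vibration is ever at rest; what all of them keep at absolute zero is the zero-point energy, and its change enters the barrier. The correction of -0.8 kcal/mol carries this step's electronic barrier, 19.2 kcal/mol, to the barrier with zero-point energy, 18.4 kcal/mol. 155 of this class's steps give a median correction of -0.8 kcal/mol; their middle four fifths span -1.1 kcal/mol to -0.6 kcal/mol; the step told here lies inside that range. For a further step of the class: its electronic barrier less 0.8 kcal/mol, margin 0.3 kcal/mol: enough in at least four of five counted steps. On this step the rule predicts 18.4 kcal/mol, the calculation finds 18.4 kcal/mol, 0.0 kcal/mol away, inside the margin.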